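Start with the alkyne `C[C:7]#[C:3]c1ccc(C(C)=O)cc1`. C3 carries the aryl ring, with an acetyl group para to the triple bond, and C7 carries a methyl group. The other partner, `[N-:5]=[N+:2]=[O:6]`, is a three-atom chain with N5 at one end, N2 in the middle and O6 at the other end. The step as drawn is `[N-:5]=[N+:2]=[O:6].CC(=O)c1ccc([C:3]#[C:7]C)cc1>>CC(=O)c1ccc(-[c:3]2[n:5][n:2][o:6][c:7]2C)cc1`.

As drawn, from left to right, this step is a 1,3-dipolar cycloaddition of nitrous oxide to an alkyne.

N5-C3 forms and O6-C7 forms, so C3, N5, N2, O6 and C7 make a five-membered ring.

The forecaster judged this partner a sluggish dipole. It reasoned that an internal alkyne would be less open than a terminal one. The methyl group on C7 should also get in the way a bit at the oxygen end. The forecaster expected the acetyl group to draw electron density from C3, and it mistakenly thought this would help N5 attack there; acting through the ring, that group in fact makes the far carbon, C7, the electrophilic end of the alkyne. The forecaster concluded that this supposed help would ease the barrier only in part. The forecaster expected the step to release energy, since a triple bond and the pi bonds of the dipole would give way to two new sigma bonds and a ring. It thought the nitrogen-nitrogen-oxygen arrangement of that ring would temper the release.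

Now for the height of the climb. Energies are given in electronic energy at ωB97M-V/def2-TZVP//B3LYP-D3(BJ)/def2-SVP in the gas phase and a barrier is counted from the complex of the two partners, unless something else is named. The calculation gives a barrier of 33.1 kcal/mol above the complex of the two partners, in electronic energy at ωB97M-V/def2-TZVP//B3LYP-D3(BJ)/def2-SVP in the gas phase. The blind forecast of 29.0 kcal/mol for the barrier in electronic energy above the complex of the two partners at ωB97M-V/def2-TZVP//B3LYP-D3(BJ)/def2-SVP in the gas phase was 4.1 kcal/mol too low.

That figure is the bare electronic energy, and other kinds of energy can be quoted for the same saddle point. Zero-point energy is the vibrational energy a molecule keeps even at the bottom of its well. Including it, the saddle point stands at a barrier of 33.2 kcal/mol above the complex of the two partners, in electronic energy with zero-point energy at ωB97M-V/def2-TZVP//B3LYP-D3(BJ)/def2-SVP in the gas phase. Enthalpy gives a barrier of 32.1 kcal/mol above the complex of the two partners, in enthalpy at ωB97M-V/def2-TZVP//B3LYP-D3(BJ)/def2-SVP in the gas phase. Free energy comes next, with a barrier of 36.6 kcal/mol above the complex of the two partners, in free energy (harmonic, 1 atm) at ωB97M-V/def2-TZVP//B3LYP-D3(BJ)/def2-SVP in the gas phase. The other standard state gives a barrier of 36.6 kcal/mol above the complex of the two partners, in free energy (harmonic, 1 M) at ωB97M-V/def2-TZVP//B3LYP-D3(BJ)/def2-SVP in the gas phase. The treatment of the low modes then brings a barrier of 35.0 kcal/mol above the complex of the two partners, in free energy (low modes after Grimme, 1 atm) at ωB97M-V/def2-TZVP//B3LYP-D3(BJ)/def2-SVP in the gas phase. Its partner on the other standard state is a barrier of 35.0 kcal/mol above the complex of the two partners, in free energy (low modes after Grimme, 1 M) at ωB97M-V/def2-TZVP//B3LYP-D3(BJ)/def2-SVP in the gas phase.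

Turning to the level of theory, the barrier in electronic energy above the complex of the two partners in the gas phase, always with the saddle point and the minima on both sides as optimised at B3LYP-D3(BJ)/def2-SVP, comes to 29.2 kcal/mol at B3LYP-D3(BJ)/def2-SVP, 31.1 kcal/mol at B3LYP-D3(BJ)/def2-TZVP, 33.7 kcal/mol at ωB97X-D/6-311+G(d,p) and 33.1 kcal/mol at ωB97M-V/def2-TZVP. Step by step, from B3LYP-D3(BJ)/def2-SVP to B3LYP-D3(BJ)/def2-TZVP//B3LYP-D3(BJ)/def2-SVP the barrier, counted from the complex of the two partners, rises by 1.9 kcal/mol; both barriers are in electronic energy in the gas phase. The other comparison runs the same way: from B3LYP-D3(BJ)/def2-SVP to ωB97X-D/6-311+G(d,p)//B3LYP-D3(BJ)/def2-SVP the barrier, counted from the complex of the two partners, rises by 4.5 kcal/mol; both barriers are in electronic energy in the gas phase.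

Solvent comes last, beginning with two continuum treatments of one solvent. At B3LYP-D3(BJ)/def2-SVP, in electronic energy, a conductor-like polarizable continuum model of acetonitrile in place of the gas phase moves the barrier, counted from the complex of the two partners, by 0.7 kcal/mol: the two values count as about the same. At B3LYP-D3(BJ)/def2-SVP, in electronic energy, the SMD (solvation model based on density) continuum model of acetonitrile in place of the gas phase moves the barrier, counted from the complex of the two partners, by 0.3 kcal/mol: the two values count as about the same. The second solvent gets the same pair of models. At B3LYP-D3(BJ)/def2-SVP, in electronic energy, a conductor-like polarizable continuum model of toluene in place of the gas phase moves the barrier, counted from the complex of the two partners, by 0.4 kcal/mol: the two values count as about the same. At B3LYP-D3(BJ)/def2-SVP, in electronic energy, the SMD (solvation model based on density) continuum model of toluene in place of the gas phase moves the barrier, counted from the complex of the two partners, by 0.1 kcal/mol: the two values count as about the same.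

Where does the step lead? The path ends at a reaction energy of -39.8 kcal/mol between the minima at the two ends of the path, in electronic energy at B3LYP-D3(BJ)/def2-SVP in the gas phase. The calculation also has a reaction energy of -42.4 kcal/mol between the minima at the two ends of the path, in electronic energy at ωB97M-V/def2-TZVP//B3LYP-D3(BJ)/def2-SVP in the gas phase. The blind forecast of -38.0 kcal/mol for the reaction energy in electronic energy between the minima at the two ends of the path at ωB97M-V/def2-TZVP//B3LYP-D3(BJ)/def2-SVP in the gas phase was 4.4 kcal/mol too high.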